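`c1cc(-c2ccoc2)[n:4][c:2]([N:8]=[N+:6]=[N-:3])c1>>c1cc(-c2ccoc2)[n:4]2[n:3][n:6][n:8][c:2]2c1`

`CC(=O)c1ccc[c:2]([N:8]=[N+:6]=[N-:3])[n:4]1>>CC(=O)c1ccc[c:2]2[n:8][n:6][n:3][n:4]12`

Taken from left to right as drawn, each of the two reactions is an azide-tetrazole ring closure.

The single change between the two structures is one group on the pyridine ring: the 3-furyl group in the 3-furyl member, an acetyl group in the acetyl member. On the left-hand side, each member is a pyridine with ring nitrogen N4 and, on the neighbouring ring carbon C2, an open azide chain: N8 is bonded to C2, then come N6 with a formal plus charge and N3 with a formal minus charge. On the right-hand side, each member is a fused system of two rings: the six-membered ring and a five-membered tetrazole ring of N4, N3, N6, N8 and C2 have C2 and N4 in common, and the formal charges are gone. The new bond in both members is N4-N3, and it closes the five-membered ring. No bond between two atoms is gone. The changed group sits on the other ring carbon bonded to N4, so it stands next to an atom whose bonds change. It holds that place on both sides: beside the pyridine nitrogen on the left-hand side, beside N4 at the ring fusion on the right-hand side.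

Gas phase and electronic energy are common to the four reaction energies; either member's reaction energy is a difference between the reactant and the product, each at its lowest located minimum: right-hand side less left-hand side; at neither level is a structure relaxed again: reactants and products stand as optimised at B3LYP-D3(BJ)/def2-SVP; a difference of 1.0 kcal/mol or less is too close to call; above that, the lower reaction energy is the more negative or less positive one.

Taken at B3LYP/def2-SVP, the reaction energy is 1.4 kcal/mol in the 3-furyl member's case and 5.4 kcal/mol in the acetyl member's; the difference comes to 4.0 kcal/mol, and the lower value belongs to the 3-furyl member.

At B3LYP-D3(BJ)/def2-SVP the reaction energy of the 3-furyl member is 0.0 kcal/mol and that of the acetyl member 4.2 kcal/mol; the difference comes to 4.2 kcal/mol, and the lower value belongs to the 3-furyl member.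

On paper, the acetyl member's reaction forwards and the 3-furyl member's backwards add up to an exchange, whose energy is the acetyl member's reaction energy less the 3-furyl member's.

Putting B3LYP-D3(BJ)/def2-SVP in place of B3LYP/def2-SVP shifts the 3-furyl member's reaction energy by -1.4 kcal/mol and the acetyl member's by -1.2 kcal/mol; the difference between the two changes by 0.2 kcal/mol, from +4.0 kcal/mol to +4.2 kcal/mol.

From 391 reactions of this class 447 pairs were formed and counted: this change of level shifts a reaction energy by 0.7 kcal/mol and the difference within a pair by 0.1 kcal/mol, median sizes; in eight pairs out of ten the difference changes by at most 0.1 kcal/mol; a lower member can be named at B3LYP/def2-SVP in 166 pairs: at B3LYP-D3(BJ)/def2-SVP the same member is lower in 159, the other in none, and the call is too close in 7; this pair is one of the pairs counted for the class.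

For a pair of the class that was not counted, the difference at B3LYP/def2-SVP serves as the estimate at B3LYP-D3(BJ)/def2-SVP, to within 0.1 kcal/mol eight times out of ten; the lower member stays the lower in 159 of 166 pairs that can be ranked; one reaction energy alone shifts by 0.7 kcal/mol in the median, at least double the 0.1 kcal/mol of a difference; the accuracy of either level is not what these counts test.

The rule, applied to this pair, misses by 0.2 kcal/mol, outside the 0.1 kcal/mol allowed; the 3-furyl member stays the lower member, at B3LYP/def2-SVP and at B3LYP-D3(BJ)/def2-SVP.

How often such an estimate holds was counted on some computed cases of the class; for further cases it may hold less often.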